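For the step `CC(C)(C)[C@H:3]1[CH:8]=[C:7](C)[O:9]1>>CC(C)(C)/[CH:3]=[CH:8]\[C:7](C)=[O:9]`, state which bonds change, where the transition state lies, how high the barrier is and where the step ends.

O9-C3 breaks, O9-C7 rises to a double bond, C8-C3 rises to a double bond and C7-C8 drops to a single bond. As drawn, from left to right, this step is a four-electron ring opening of a 2H-oxete. The ring as drawn has four atoms: O9, C3, C8 and C7. C3 carries the tert-butyl group and one hydrogen, C8 carries one hydrogen, and C7 carries the methyl group. In the drawn product, the tert-butyl group and the acetyl group stand cis across the new double bond. The ring loses one bond outright, and the three other ring bonds stay in place with a new order.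

How far does O9-C3 stretch on the way to the saddle point? The optimised structures have O9-C3 at 1.48 Å at the reactant end of the path, and O9-C3 at 2.05 Å at the transition state.

The charges are IAO charges and the bond orders are of Wiberg's kind, in the IAO basis, at B3LYP-D3(BJ)/def2-SVP. How far have the four bonds moved at that point? The calculation finds a bond order of 0.46 for O9-C3 at the transition state and a bond order of 1.36 for O9-C7. Beside these stand a bond order of 1.26 for C8-C3 and a bond order of 1.45 for C7-C8. O9-C3 has covered 53% of the way to its product bond order, and the transition state is central.

Does charge gather on O9 or on C3 as the ring opens? The computed charges start with O9 with a charge of -0.40 e at the reactant end of the path and C3 with a charge of 0.12 e. The saddle point brings O9 with a charge of -0.47 e at the transition state and C3 with a charge of 0.12 e.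

How high is the climb to this saddle point, and how many stages does the path have? Unless something else is named, an energy here is an electronic energy at ωB97M-V/def2-TZVP on geometries from B3LYP-D3(BJ)/def2-SVP in the gas phase, and a barrier is counted from the minimum at the reactant end of the path. The calculation gives a 31.5 kcal/mol barrier in electronic energy above the minimum at the reactant end of the path at ωB97M-V/def2-TZVP//B3LYP-D3(BJ)/def2-SVP in the gas phase, and the path has a single stage.

What does a continuum medium do to this climb? Going from the gas phase to the SMD (solvation model based on density) continuum model of acetonitrile at B3LYP-D3(BJ)/def2-SVP, in electronic energy, lowers the barrier, counted from the reactant at its lowest located minimum, by 1.2 kcal/mol. For the second medium, going from the gas phase to the SMD (solvation model based on density) continuum model of toluene at B3LYP-D3(BJ)/def2-SVP, in electronic energy, moves the barrier, counted from the reactant at its lowest located minimum, by 0.5 kcal/mol, which counts as about the same.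

Where does the step end, with the open chain formed? The path closes with a reaction energy of -17.3 kcal/mol in electronic energy between the minima at the two ends of the path at ωB97M-V/def2-TZVP//B3LYP-D3(BJ)/def2-SVP in the gas phase.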